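The bonds to be made and broken can be read from `O=[C:9]=[CH2:6].[H]/N=[C:2](/N(C)O)[OH:7]>>[H]/N=[C:2](/N(C)O)[CH2:6][C:9](=O)[OH:7]`: C6-C2 forms, C9-O7 forms, and C2-O7 breaks. In the same step C6-C9 drops to a single bond. The partners are `[CH2:6]=[C:9]=O`, which brings C6 and C9, and `[H]/N=[C:2](\[OH:7])N(C)O`, which brings C2 and its hydroxyl oxygen O7. C2 starts with three neighbours, O7 and two nitrogen atoms, and ends with C6 and the same two nitrogen atoms. C9 keeps its doubly bonded oxygen and ends bonded to O7 as well, so a carboxylic acid group appears in the product `[H]/N=[C:2](\[CH2:6][C:9](=O)[OH:7])N(C)O`. The hydroxyl group has passed from C2 to C9, and the methylene carbon C6 has taken its place on C2. At the saddle point the reacting atoms form a ring of four atoms. That saddle point and the minima on both sides were optimised at B3LYP-D3(BJ)/def2-SVP, and every other level here is a single point on those geometries. How high does the saddle point lie above the separated molecules? How far does that number differ from level to level on the same geometries? As a convention, barriers are counted from the separated molecules; unless something else is named they are given in electronic energy, in the gas phase, at B3LYP-D3(BJ)/def2-SVP. The first single point keeps the basis set of the optimisation: going from B3LYP-D3(BJ)/def2-SVP to B3LYP/def2-SVP//B3LYP-D3(BJ)/def2-SVP, in electronic energy in the gas phase, raises the barrier, counted from the separated molecules, by 5.6 kcal/mol. The other two single points change the basis set as well. For the next of them, going from B3LYP-D3(BJ)/def2-SVP to M06-2X/def2-TZVP//B3LYP-D3(BJ)/def2-SVP, in electronic energy in the gas phase, raises the barrier, counted from the separated molecules, by 2.6 kcal/mol. For the remaining one, going from B3LYP-D3(BJ)/def2-SVP to ωB97M-V/def2-TZVP//B3LYP-D3(BJ)/def2-SVP, in electronic energy in the gas phase, moves the barrier, counted from the separated molecules, by 0.4 kcal/mol, which counts as about the same. Now to the barrier itself, level by level: with the saddle point and the minima on both sides kept as optimised at B3LYP-D3(BJ)/def2-SVP, the barrier in electronic energy above the separated molecules in the gas phase comes to 50.3 kcal/mol at B3LYP-D3(BJ)/def2-SVP, 55.9 kcal/mol at B3LYP/def2-SVP, 52.9 kcal/mol at M06-2X/def2-TZVP and 49.9 kcal/mol at ωB97M-V/def2-TZVP.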